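At the reactant end of the path every bond stands as drawn, and the molecule is an open chain, `C=C[N-][N+]#CCCC`. The step carries it to `CCCC1=NN=CC1`, and with labels on the reacting atoms the reaction reads `CCC[C:5]#[N+:2][N-:7][CH:9]=[CH2:4]>>CCC[C:5]1=[N:2][N:7]=[CH:9][CH2:4]1`. The step drawn here, read from left to right, is a 1,5-electrocyclisation of an N-vinyl nitrile imine.

Take the reactant atom by atom, starting from its saturated end. An unbranched propyl group is attached to C5. C5 is joined to N2 by a triple bond, and N2 carries the formal positive charge. N2 is joined by a single bond to N7, which carries the formal negative charge. N7 is joined by a single bond to C9, and C9 is joined by a double bond to C4. C9 bears one hydrogen, and C4 is a terminal methylene with two hydrogens. The labelled atoms therefore run in one line, C5, N2, N7, C9, C4, with C5 and C4 at its two ends.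

The product is a five-membered ring with two adjacent nitrogen atoms, three carbon atoms and a propyl group on the ring. It carries no formal charge.

One bond forms in the step: C5-C4, which joins the carbon bearing the propyl group to the methylene carbon. None breaks as drawn, and the remaining changes are changes of order. N7-C9 rises to a double bond. C9-C4 drops to a single bond. C5-N2 goes from a triple bond in the reactant to a double bond in the product. N7-N2 is drawn as a single bond on both sides, and the drawing alone shows no change in it.

In the product, C5 holds the propyl group, a double bond to N2 and a single bond to C4. C4 is a ring methylene between C5 and C9, with both of its hydrogens. C9 still bears its one hydrogen and has a double bond to N7. N2 and N7 are neutral as drawn, and each has its two ring neighbours and nothing else. C5 has two neighbours other than hydrogen in the reactant and three in the product. The propyl group on C5 is the one substituent on the reacting atoms, and it stays on C5 through the step.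

How far a bond has come means the share that it has made of its change in Wiberg bond order between the path's two ends; energies are electronic, at B3LYP-D3(BJ)/def2-SVP, in the gas phase, counted from the minimum at the reactant end of the path. The barrier comes to 17.6 kcal/mol, the reaction energy to -37.5 kcal/mol. The saddle point has C5-C4 at 2.40 Å (bond order 0.33). The 104 steps of its class, computed alike, have a median of 26% for how far the forming bond has come at the saddle point, and eight of ten lie between 25% and 28%; here it is 26%: this step lies at that median. Of these steps the half with a reaction energy of -39.9 kcal/mol or under has its saddle points at a median of 26%, the other half at 27%: within a point of each other: in this class the two halves do not part; this step is of the less downhill half. Beside two other classes computed alike, from the most downhill on, each with its median reaction energy and the median of how far the bonds have come at its saddle points: this step's own class, 104 steps: -39.9 kcal/mol, 26%; 2,132 steps of the kind a Claisen-type [3,3]-sigmatropic rearrangement of an allyl vinyl or allyl aryl ether, sulfide or amine: -16.3 kcal/mol, 44%; 134 steps of the kind a Nazarov cyclisation: -5.8 kcal/mol, 40%. Eight of ten or more of the steps of this step's class keep within 2 points of its median; allow for as much on a next step of the class. On the same geometries the more reliable ωB97M-V/def2-TZVP gives this step a reaction energy of -48.6 kcal/mol. At ωB97M-V/def2-TZVP the median reaction energy for this step's class would be about -51 kcal/mol in place of -39.9 kcal/mol.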